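Both reactions, `C[N-:3][N+:8]#[C:5]C(F)(F)F.[CH:7]#[CH:1]>>C[n:3]1[n:8][c:5](C(F)(F)F)[cH:7][cH:1]1` and `C[N-:3][N+:8]#[C:5]c1ccc([N+](=O)[O-])cc1.[CH:7]#[CH:1]>>C[n:3]1[n:8][c:5](-c2ccc([N+](=O)[O-])cc2)[cH:7][cH:1]1`, bring a nitrile imine and acetylene into a pyrazole ring. The dipole carries a methyl group on N3 in each case, and the alkyne `[CH:7]#[CH:1]` bears only hydrogen atoms at C7 and C1. The one change sits on C5, an atom that itself takes on a new bond: a trifluoromethyl group in `C[N-:3][N+:8]#[C:5]C(F)(F)F`, a 4-nitrophenyl group in `C[N-:3][N+:8]#[C:5]c1ccc([N+](=O)[O-])cc1`. C5-C7 forms and N3-C1 forms, and the reacting atoms make up a ring of five atoms at the transition state.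

The forecaster reasoned that the aryl ring would spread the pi system of the dipole over the benzene ring and the nitro group and would thereby stabilise the free nitrile imine. It reasoned that a dipole stabilised in this way should need more energy to bend on the way to the saddle point. The trifluoromethyl group was thought to act through induction alone, and the forecaster expected it to leave the dipole less stabilised and to improve the orbital match with acetylene. From the structures the forecaster expected the trifluoromethyl member to have the lower barrier, by a clear margin.

A convention for the energies comes next: unless something else is named, an energy here is an electronic energy at ωB97M-V/def2-TZVP on geometries from B3LYP-D3(BJ)/def2-SVP in the gas phase, and a barrier is counted from the separated molecules. As to which member lies below the other, the blind forecast that the trifluoromethyl member would have the lower barrier does not hold: the barrier in electronic energy above the separated molecules at ωB97M-V/def2-TZVP//B3LYP-D3(BJ)/def2-SVP in the gas phase for the 4-nitrophenyl member, 5.8 kcal/mol, is lower than that for the trifluoromethyl member, 7.7 kcal/mol. The barrier in electronic energy above the separated molecules at ωB97M-V/def2-TZVP//B3LYP-D3(BJ)/def2-SVP in the gas phase of the 4-nitrophenyl member lies 1.9 kcal/mol below that of the trifluoromethyl member. On the size of the separation, the blind forecast of 3.0 kcal/mol for the gap by which the trifluoromethyl member would lie below the other, both barriers taken in electronic energy above the separated molecules at ωB97M-V/def2-TZVP//B3LYP-D3(BJ)/def2-SVP in the gas phase, came out 4.9 kcal/mol too large.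

The substituent stands on C5. The bond to ask about next is C5-C7, set against N3-C1 at the far end of the dipole. For what follows, bond orders are Wiberg bond orders in the IAO basis, at B3LYP-D3(BJ)/def2-SVP. In the calculation, C5-C7 and N3-C1 are about equally far along at the transition state of the trifluoromethyl member, and C5-C7 and N3-C1 are about equally far along at the transition state of the 4-nitrophenyl member. Along the path, the transition state is early in both members. Set side by side, the two members are about the same in the mean share of their change in bond order that the two forming bonds have made, the share of its change in bond order that C5-C7 has made, the share of its change in bond order that N3-C1 has made and the synchronicity, all at the transition state. At the end of the step, the reaction energy in electronic energy between the separate, relaxed molecules of the two sides at ωB97M-V/def2-TZVP//B3LYP-D3(BJ)/def2-SVP in the gas phase for the trifluoromethyl member, -119.7 kcal/mol, and that for the 4-nitrophenyl member, -119.2 kcal/mol, are about the same. On the geometries' own energy surface, the barrier in electronic energy above the separated molecules at B3LYP-D3(BJ)/def2-SVP in the gas phase for the trifluoromethyl member, 3.2 kcal/mol, and that for the 4-nitrophenyl member, 3.6 kcal/mol, are about the same.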